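In `C[N-:7][N+:8]#[C:5]C(F)(F)F` a methyl group sits on N7, which bears the formal negative charge. Next to N7 stands N8, with the formal positive charge, joined by a triple bond to C5, and C5 carries a trifluoromethyl group. In `C/[CH:9]=[CH:2]\C=O` a methyl group sits on C9 and a formyl group on C2; these two carbons share the double bond, and the two groups are drawn cis across it. The two molecules combine to `C[N:7]1[N:8]=[C:5](C(F)(F)F)[C@H:2](C=O)[C@@H:9]1C`.

As drawn, from left to right, this step is a 1,3-dipolar cycloaddition of a nitrile imine to an alkene.

The drawn product holds a ring of five atoms: N7, N8, C5, C2 and C9. Two bonds form, C5-C2 and N7-C9. The bond C5-C2 joins the carbon with the trifluoromethyl group to the carbon with the formyl group; the bond N7-C9 joins the two atoms that carry methyl groups. C2-C9 drops to a single bond. C5-N8, triple on the left of the arrow, is drawn double in the ring, and the formal charges on N7 and N8 are gone from the drawing. C2 and C9, each with its hydrogen, are stereocentres of the ring.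

Two conventions apply from here on. The setting, unless another is named: electronic energy, B3LYP-D3(BJ)/def2-SVP, the gas phase, with a barrier measured from the complex of the two partners. Charges are IAO charges and bond orders are Wiberg bond orders in the IAO basis.

How far apart are C5 and C2, and N7 and C9, at the opening of the stretch? 2% into the stretch of the path in which the bonds change, the electronic energy at B3LYP-D3(BJ)/def2-SVP in the gas phase stands at 3.4 kcal/mol above the complex of the two partners; C5-C2 is 2.78 Å long (bond order 0.04), N7-C9 is 2.66 Å long (0.07).

How high is the pass that this path crosses? The calculation gives a barrier of 6.6 kcal/mol in electronic energy above the complex of the two partners at B3LYP-D3(BJ)/def2-SVP in the gas phase. Beside it stands a barrier of 9.1 kcal/mol in electronic energy above the complex of the two partners at ωB97M-V/def2-TZVP//B3LYP-D3(BJ)/def2-SVP in the gas phase.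

Where does the transition state lie? The transition state is reached at 36% of the stretch of the path in which the bonds change.

How far have C5-C2 and N7-C9 come on their way at that saddle point? Early or late is judged here by the bond orders: on average the two forming bonds have come 23% of their way at the transition state (early under 40%, late over 60%), which makes it early; the place on the way, in per cent of the stretch, is a second measure. Along the path the bonds change in one stage.

What do C5-C2 and N7-C9 look like at the close of the stretch? 99% into the stretch of the path in which the bonds change, the electronic energy at B3LYP-D3(BJ)/def2-SVP in the gas phase stands at 40.3 kcal/mol below the complex of the two partners; C5-C2 is 1.67 Å long (bond order 0.90), N7-C9 is 1.56 Å long (0.91).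

From the point at 99% of that stretch the energy has 18.1 kcal/mol yet to fall to the minimum at the product end of the path. The step as a whole has a reaction energy that comes to -58.4 kcal/mol in electronic energy between the minima at the two ends of the path at B3LYP-D3(BJ)/def2-SVP in the gas phase.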